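One bond has to form and one has to break in `C[N+:4](C)([CH2:6][CH:5]=[CH2:3])[CH-:1][c:7]1ncco1>>C[N:4](C)[C@H:1]([CH2:3][CH:5]=[CH2:6])[c:7]1ncco1`: C3-C1 is the new bond, and C6-N4 breaks. Look at the left side with me. What does N4 carry? Two methyl groups, the three-carbon chain through C6, and C1, so it holds a formal plus charge. C1 holds the formal minus charge, and it sits on C7 of a five-membered ring with one oxygen and one nitrogen. Where is the double bond? Between C3 and C5, at the far end of the chain from N4.

Now the right side. C3-C5 drops to a single bond, and C5-C6 rises to a double bond. N4 stays on C1 and has become a neutral amine nitrogen, and C1 now bears N4, C3, C7 and one hydrogen. Both formal charges are gone. As drawn, from left to right, this step is a [2,3]-sigmatropic rearrangement of an allylic sulfonium or ammonium ylide.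

The saddle point and the minima on both sides were optimised at B3LYP-D3(BJ)/def2-SVP, and every other level you meet today is a single point on those structures. How high is the barrier for this step? How far does that number differ from level to level?

One convention comes before any number: energies are given in electronic energy at B3LYP-D3(BJ)/def2-SVP in the gas phase and a barrier is counted from the reactant at its lowest located minimum, unless something else is named.

Start with the two levels whose names stay closest to the geometry's own. Set against B3LYP-D3(BJ)/def2-SVP, B3LYP/6-31G(d)//B3LYP-D3(BJ)/def2-SVP moves the barrier, counted from the reactant at its lowest located minimum, by 1.0 kcal/mol: the two values count as about the same; both barriers are in electronic energy in the gas phase. Then the other one of that kind: set against B3LYP-D3(BJ)/def2-SVP, B3LYP-D3(BJ)/def2-TZVP//B3LYP-D3(BJ)/def2-SVP moves the barrier, counted from the reactant at its lowest located minimum, by 0.1 kcal/mol: the two values count as about the same; both barriers are in electronic energy in the gas phase. Now take the two levels with other names. Set against B3LYP-D3(BJ)/def2-SVP, M06-2X/6-311+G(d,p)//B3LYP-D3(BJ)/def2-SVP raises the barrier, counted from the reactant at its lowest located minimum, by 4.6 kcal/mol; both barriers are in electronic energy in the gas phase. Next to it comes the remaining one: set against B3LYP-D3(BJ)/def2-SVP, ωB97X-D/6-311+G(d,p)//B3LYP-D3(BJ)/def2-SVP raises the barrier, counted from the reactant at its lowest located minimum, by 4.5 kcal/mol; both barriers are in electronic energy in the gas phase.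

So what are the barriers themselves, level by level? Keeping the structures of the saddle point and of the minima on both sides as B3LYP-D3(BJ)/def2-SVP gave them, the barrier in electronic energy above the reactant at its lowest located minimum in the gas phase is 7.1 kcal/mol at B3LYP-D3(BJ)/def2-SVP, 8.1 kcal/mol at B3LYP/6-31G(d), 7.0 kcal/mol at B3LYP-D3(BJ)/def2-TZVP, 11.7 kcal/mol at M06-2X/6-311+G(d,p) and 11.6 kcal/mol at ωB97X-D/6-311+G(d,p).

And what about the two ends of the step, reactant against product? The step comes with a -43.0 kcal/mol reaction energy at B3LYP-D3(BJ)/def2-SVP in the gas phase, in electronic energy, between the reactant and the product, each at its lowest located minimum. Next in the same order stands a -45.7 kcal/mol reaction energy at B3LYP/6-31G(d)//B3LYP-D3(BJ)/def2-SVP in the gas phase, in electronic energy, between the reactant and the product, each at its lowest located minimum. Then comes a -41.4 kcal/mol reaction energy at B3LYP-D3(BJ)/def2-TZVP//B3LYP-D3(BJ)/def2-SVP in the gas phase, in electronic energy, between the reactant and the product, each at its lowest located minimum. The two remaining levels give a -41.9 kcal/mol reaction energy at M06-2X/6-311+G(d,p)//B3LYP-D3(BJ)/def2-SVP in the gas phase, in electronic energy, between the reactant and the product, each at its lowest located minimum and a -43.8 kcal/mol reaction energy at ωB97X-D/6-311+G(d,p)//B3LYP-D3(BJ)/def2-SVP in the gas phase, in electronic energy, between the reactant and the product, each at its lowest located minimum.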